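Two esters of acetic acid are drawn, `CN(C)C(=O)[C@@H:3](C)[CH2:6][O:4][C:2](C)=[O:8]` and `COC[C@H:3](C)[CH2:6][O:4][C:2](C)=[O:8]`. In both, the ester oxygen O4 sits on the methylene C6, and C6 is joined to C3, which bears a methyl group and the hydrogen H3. The one difference stands on C3, the atom that gives up H3: a dimethylcarbamoyl group in the first, a methoxymethyl group in the second.

Which bonds have to change? The step for the first member is `CN(C)C(=O)[C@@H:3](C)[CH2:6][O:4][C:2](C)=[O:8]>>C[C:2]([OH:8])=[O:4].CN(C)C(=O)[C:3](C)=[CH2:6]`. In it H3-O8 forms, H3-C3 and C6-O4 break, and C3-C6 rises to a double bond. O4-C2 rises to a double bond as well, and C2-O8 drops to a single bond. The reacting atoms form a ring of six atoms at the transition state. The second member goes the same way to acetic acid and `C=C(C)COC`.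

What should the group on C3 do to the barrier? The forecaster reasoned that the amide carbonyl would pull electron density through the sigma framework and make H3 easier to remove. It also expected the carbonyl's pi system to overlap with the forming C3-C6 pi bond. The transition state should then enjoy part of the conjugation of the product. The methoxymethyl group was expected to offer none of this, with its ether oxygen one carbon removed from C3. Its effect should be close to that of a plain alkyl branch. The forecaster concluded that the dimethylcarbamoyl member would have the lower barrier, by an amount typical of carbonyl conjugation with a forming double bond.

Barriers are counted from the reactant at its lowest located minimum; unless something else is named they are given in electronic energy, in the gas phase, at ωB97M-V/def2-TZVP//B3LYP-D3(BJ)/def2-SVP. The blind forecast that the dimethylcarbamoyl member would have the lower barrier holds: the barrier in electronic energy above the reactant at its lowest located minimum at ωB97M-V/def2-TZVP//B3LYP-D3(BJ)/def2-SVP in the gas phase for the dimethylcarbamoyl member, 52.9 kcal/mol, is lower than that for the methoxymethyl member, 54.1 kcal/mol. As for the size of the gap, the blind forecast of 4.0 kcal/mol for the gap by which the dimethylcarbamoyl member would lie below the other, both barriers taken in electronic energy above the reactant at its lowest located minimum at ωB97M-V/def2-TZVP//B3LYP-D3(BJ)/def2-SVP in the gas phase, came out 2.8 kcal/mol too large. Between the two members, the barrier in electronic energy above the reactant at its lowest located minimum at ωB97M-V/def2-TZVP//B3LYP-D3(BJ)/def2-SVP in the gas phase of the methoxymethyl member lies 1.2 kcal/mol above that of the dimethylcarbamoyl member.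

What do the two transition states look like? The bond orders are of Wiberg's kind, in the IAO basis, at B3LYP-D3(BJ)/def2-SVP. The group stands on C3. The bond to ask about there is H3-C3, then C6-O4 and H3-O8. In the calculation, the two members are about the same in the H3-O8 distance, the H3-C3 distance, the C6-O4 distance, the mean share of their change in bond order that the three forming and breaking bonds have made and the synchronicity, all at the transition state. Within the dimethylcarbamoyl member, C6-O4 and H3-C3 are about equally far along at the transition state of the dimethylcarbamoyl member. Along the path, the transition state is central in both members.

Where does the step end? The reaction energy in electronic energy between the separate, relaxed molecules of the two sides at ωB97M-V/def2-TZVP//B3LYP-D3(BJ)/def2-SVP in the gas phase for the dimethylcarbamoyl member, 18.5 kcal/mol, is higher than that for the methoxymethyl member, 16.7 kcal/mol.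

How far do the barriers hang on the method? The barrier in electronic energy above the reactant at its lowest located minimum at B3LYP-D3(BJ)/def2-SVP in the gas phase for the dimethylcarbamoyl member, 48.6 kcal/mol, is lower than that for the methoxymethyl member, 50.0 kcal/mol.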